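`C[C:1]1=[C:4](c2c(F)c(F)c(F)c(F)c2F)[CH2:3][O:5][S@:9](=O)[CH2:7]1>>C[C:1]([C:4](c1c(F)c(F)c(F)c(F)c1F)=[CH2:3])=[CH2:7].O=[S:9]=[O:5]`

`C[C:1]1=[C:4](c2ccc(F)cc2)[CH2:3][O:5][S@@:9](=O)[CH2:7]1>>C[C:1]([C:4](c1ccc(F)cc1)=[CH2:3])=[CH2:7].O=[S:9]=[O:5]`

The two reactions drawn here belong to one class: read from left to right, each is a retro-hetero-Diels-Alder loss of sulfur dioxide from a sultine to a diene.

Same in both: the skeleton. Each reactant has a six-membered ring running C1, C4, C3, O5, S9, C7 and back to C1, with a drawn double bond between C1 and C4. C1 carries a methyl group, C3 and C7 are methylene carbons, and S9 carries an exocyclic oxygen besides its bonds to O5 and C7.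

The bond changes are also shared. C7-S9 breaks and C3-O5 breaks, so the ring comes apart into two molecules. C7-C1 rises to a double bond, C4-C3 rises to a double bond, C1-C4 drops to a single bond, and O5-S9 rises to a double bond.

Products: a diene with its double bonds at C7-C1 and C4-C3, the methyl group on C1 and the aryl group on C4, plus sulfur dioxide, made up of S9, O5 and the exocyclic oxygen.

The one thing that differs is the aryl group on C4. The pentafluorophenyl member has fluorine on all five free ring carbons of that group. The 4-fluorophenyl member has one fluorine, on the ring carbon opposite the attachment point, and hydrogen on the other four. Either way the group is bonded directly to C4, a reacting atom that stands in both C1-C4 and C4-C3 and sits next to C3, the carbon that loses its bond to O5.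

A barrier means, for both members, the height above the reactant at its lowest located minimum; one set of geometries, from B3LYP-D3(BJ)/def2-SVP, serves both levels; electronic energy and the gas phase hold for every barrier here; which barrier is the lower is said only for gaps over 1.0 kcal/mol.

At B3LYP-D3(BJ)/def2-SVP one finds a barrier of 20.5 kcal/mol for the pentafluorophenyl member and of 17.9 kcal/mol for the 4-fluorophenyl member: the two lie 2.6 kcal/mol apart, and the 4-fluorophenyl member has the lower barrier.

The barriers at ωB97M-V/def2-TZVP are 24.9 kcal/mol for the pentafluorophenyl member and 22.8 kcal/mol for the 4-fluorophenyl member: the 4-fluorophenyl member has the lower one, by 2.1 kcal/mol.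

From B3LYP-D3(BJ)/def2-SVP to ωB97M-V/def2-TZVP the pentafluorophenyl member's barrier moves by +4.4 kcal/mol and the 4-fluorophenyl member's by +4.9 kcal/mol; with its sign, as the 4-fluorophenyl member's barrier less the pentafluorophenyl member's, the gap reads -2.6 kcal/mol and then -2.1 kcal/mol: a move of 0.5 kcal/mol.

Taking the counted pairs of the class together, 240 pairs of 221 reactions, a barrier's move has a median size of 5.6 kcal/mol, a gap's move one of 0.4 kcal/mol, and eight of ten gaps move by no more than 1.2 kcal/mol; counted over the 117 pairs whose gap is called at B3LYP-D3(BJ)/def2-SVP: the same order at ωB97M-V/def2-TZVP in 87, the other order in 1, too close to call in 29; this pair is one of those counted.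

As for a further pair of this class, take the gap at B3LYP-D3(BJ)/def2-SVP as the estimate of the gap at ωB97M-V/def2-TZVP, usually to within 1.2 kcal/mol; the barriers themselves move at least twice as far: 5.6 kcal/mol in the median against 0.4 kcal/mol; these numbers leave aside how near either level comes to the truth.

The gap of this pair moves by 0.5 kcal/mol, which lies within the 1.2 kcal/mol of eight in ten; and the order stands: the lower barrier is the 4-fluorophenyl member's at B3LYP-D3(BJ)/def2-SVP and at ωB97M-V/def2-TZVP.

How often such an estimate holds was counted on some computed cases of the class; for further cases it may hold less often.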